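Question: how high is the barrier for the transfer of an oxygen atom from `CC(=O)OO` to `C=C`, and what does the transition state look like?

The forecaster could see the two drawn molecules, the list of bonds that change, and the level and medium that were asked for; it could see no computed number. The labelled equation is `[CH2:3]=[CH2:8].C[C:9](=[O:7])[O:1][OH:4]>>[CH2:3]1[CH2:8][O:4]1.C[C:9]([OH:7])=[O:1]`. As for names, partner A is `[CH2:3]=[CH2:8]`, which bears C3 and C8, and partner B is `C[C:9](=[O:7])[O:1][OH:4]`, which bears O1, O4, O7, C9 and H4. From the drawing, C3-O4 and C8-O4 form and close the three-membered ring of the product. The peroxide bond O4-O1 breaks. The hydrogen leaves its oxygen, so O4-H4 breaks, and H4-O7 forms at what was the carbonyl oxygen.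

The forecaster reasoned that the alkene carries no substituents and is symmetric, so that O4 should approach both carbons alike. It expected the two new carbon-oxygen contacts to be equal and still stretched beyond a single bond at the saddle point. The forecaster pictured the hydrogen as lagging, so that H4 should still sit mainly on O4 and only lean toward O7 across a distance beyond a covalent one. On the energy, the forecaster argued that the peroxide bond is weak and that the departing oxygen should leave readily. It also thought that an alkene without alkyl groups should be a poor nucleophile, and that the climb would therefore exceed that of substituted alkenes. With the peroxide bond stretched, the new bonds partly made and the hydrogen shift pending, the forecaster judged that the transition state should be central.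

Now the calculation, beginning with geometry. The optimised saddle point has C3-O4 measuring 2.02 Å at the transition state, with C8-O4 measuring 2.04 Å. On that carbon-oxygen distance, the forecast of 2.05 Å for C3-O4 is 0.03 Å longer than the calculated value and counts as a hit. The peroxide bond starts with O4-O1 measuring 1.43 Å at the reactant end of the path and reaches O4-O1 measuring 1.86 Å at the transition state. Around the hydrogen, H4-O7 at the transition state, 1.56 Å, is longer than O4-H4, 1.02 Å. The blind forecast of 1.65 Å for H4-O7 at the transition state is 0.09 Å longer than the calculated value and counts as a hit.

How far have the bonds come? A word on definitions: bond orders are Wiberg bond orders in the IAO basis and charges are IAO charges, at B3LYP-D3(BJ)/def2-SVP. For the ring-closing pair, C3-O4 has covered 38% of the way to its product bond order at the transition state, and C8-O4 has covered 37% of the way to its product bond order. For the peroxide bond, O4-O1 has covered 48% of the way to its product bond order. At the hydrogen, H4-O7 has covered 20% of the way to its product bond order, and O4-H4 has covered 16% of the way to its product bond order. Over the set, on average the several forming and breaking bonds stand at 32% of their change in bond order. Concerning the place of the saddle point on the path: the blind forecast that the transition state would be central does not hold: the saddle point is early.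

The energies remain, and their convention comes with them: what follows is electronic energy at ωB97M-V/def2-TZVP on geometries from B3LYP-D3(BJ)/def2-SVP in the gas phase wherever nothing else is named, with each barrier counted from the complex of the two partners. Splitting the climb between the molecules, the electronic distortion energy of partner A at B3LYP-D3(BJ)/def2-SVP in the gas phase, 1.1 kcal/mol, is smaller than that of partner B, 29.2 kcal/mol. Against this cost stands an electronic interaction energy of -14.2 kcal/mol between the two distorted partners at the transition state at B3LYP-D3(BJ)/def2-SVP in the gas phase. The step ends with a -55.5 kcal/mol reaction energy in electronic energy between the minima at the two ends of the path at ωB97M-V/def2-TZVP//B3LYP-D3(BJ)/def2-SVP in the gas phase. The answer to the first part of the question is a barrier of 29.6 kcal/mol in electronic energy above the complex of the two partners at ωB97M-V/def2-TZVP//B3LYP-D3(BJ)/def2-SVP in the gas phase. For this quantity, the blind forecast of 17.0 kcal/mol for the barrier in electronic energy above the complex of the two partners at ωB97M-V/def2-TZVP//B3LYP-D3(BJ)/def2-SVP in the gas phase lies 12.6 kcal/mol under the calculated value.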